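`C[Si](C)(C)C[C@H:5]1[CH:9]=[CH:1][CH2:3]1>>C[Si](C)(C)C/[CH:5]=[CH:9]/[CH:1]=[CH2:3]`

`c1ccc(C[C@H:5]2[CH:9]=[CH:1][CH2:3]2)cc1>>c1ccc(C/[CH:5]=[CH:9]/[CH:1]=[CH2:3])cc1`

Each of the two reactions drawn here, read from left to right, is an electrocyclic ring opening of a cyclobutene.

Common to the (trimethylsilyl)methyl member and the benzyl member is a cyclobutene: a ring of four carbon atoms that holds one double bond and carries one substituent. Around the ring the atoms run C5, C9, C1, C3. C9 and C1 share the ring double bond, C3 is a methylene carbon, and C5 bears one hydrogen and the substituent. In both reactions C5-C3 breaks and the ring opens; no new bond forms between atoms that were apart. C5-C9 rises to a double bond, C1-C3 rises to a double bond, and C9-C1 drops to a single bond. The one change between the two reactions is the group on C5, an atom at one end of the breaking bond. In the (trimethylsilyl)methyl member, a methylene carbon sits directly on C5, and a silicon atom with three methyl groups stands on that carbon. In the benzyl member, a methylene carbon again sits directly on C5, and a phenyl ring stands on that carbon. Each product is an open-chain diene, with C3 as its unsubstituted methylene end and the group on C5 at the other end, drawn trans to C1 across the C5-C9 double bond.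

For either member a barrier is the height above the reactant at its lowest located minimum; a gap is called only where it is larger than 1.0 kcal/mol; every barrier below is an electronic energy at B3LYP-D3(BJ)/def2-SVP; both media are asked on one set of geometries, optimised in the gas phase. For the (trimethylsilyl)methyl member the barrier in the gas phase is 30.3 kcal/mol, for the benzyl member it is 33.4 kcal/mol: the two lie 3.1 kcal/mol apart, and the (trimethylsilyl)methyl member has the lower barrier. The (trimethylsilyl)methyl member's barrier stands at 29.9 kcal/mol and the benzyl member's at 33.0 kcal/mol in a conductor-like polarizable continuum model of acetonitrile; between the two lies a gap of 3.1 kcal/mol, the (trimethylsilyl)methyl member being the lower. The change from the gas phase to the conductor-like model of acetonitrile moves the (trimethylsilyl)methyl member's barrier by -0.4 kcal/mol and the benzyl member's by -0.4 kcal/mol: taken as the benzyl member's barrier less the (trimethylsilyl)methyl member's, the gap is +3.1 kcal/mol before the change and after, no move to the tenth. Over 177 counted pairs, made of 120 reactions of this class, a barrier's move has a median size of 0.2 kcal/mol, a gap's move one of 0.2 kcal/mol, and eight of ten gaps move by no more than 0.4 kcal/mol; the order that is called in the gas phase, in 110 pairs, stands in the conductor-like model of acetonitrile in 108, is turned round in none and is too close to call in 2; this pair is one of those counted. Should a further pair of this class come up, what the gap is in the gas phase serves as the estimate in the conductor-like model of acetonitrile, and 0.4 kcal/mol is what eight of ten keep within; the barriers themselves move no further in this class: 0.2 kcal/mol in the median against 0.2 kcal/mol; how true the continuum model is lies outside these numbers. This pair's gap moves by 0.0 kcal/mol, within the 0.4 kcal/mol that eight of ten keep; and the order stands: the lower barrier is the (trimethylsilyl)methyl member's in the gas phase and in the conductor-like model of acetonitrile.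

How often such an estimate holds was counted on some computed cases of the class; for further cases it may hold less often.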